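`C[N+:10](=[CH2:4])[CH-:6]/[CH:9]=[C:3](/c1cccc([N+](=O)[O-])c1)[CH3:1]`

A: H1-C4 has to form and H1-C1 has to break. Here is the step as drawn: `C[N+:10](=[CH2:4])[CH-:6]/[CH:9]=[C:3](/c1cccc([N+](=O)[O-])c1)[CH3:1]>>C[N:10]([CH3:4])/[CH:6]=[CH:9]\[C:3](c1cccc([N+](=O)[O-])c1)=[CH2:1]`.

B: Where do those atoms sit?

A: C1 is the methyl carbon on C3, and C3 also carries the nitrophenyl ring. C4 is the methylene carbon on N10. C6 stands on N10 as well, and C9 links C6 to C3. H1 therefore has to pass between the two ends of the chain C1, C3, C9, C6, N10, C4.

B: What does the drawing ask of that chain?

A: C1-C3 rises to a double bond and C9-C6 rises to a double bond. C3-C9 drops to a single bond and N10-C4 drops to a single bond. The formal charges on N10 and C6 are gone on the product side.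

A: As drawn, from left to right, this step is a [1,6] shift of hydrogen from a methyl group, cis to the dipole on the far carbon of the vinyl group, to the methylene end of a vinyl azomethine ylide, giving an N-methyl-1-aminodiene.

B: Where were the structures found?

A: The saddle point and the minima on both sides were optimised at B3LYP-D3(BJ)/def2-SVP in the gas phase. Every other level here is a single point on those geometries.

B: Two questions are open, then. How high is this barrier, and how far does its number differ from level to level?

A: For everything that comes, the level is B3LYP-D3(BJ)/def2-SVP in the gas phase, the energies are given in electronic energy and a barrier is counted from the minimum at the reactant end of the path, unless something else is named.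

B: Begin with the differences, one level at a time, keeping the functional of the geometry and changing its basis set.

A: From B3LYP-D3(BJ)/def2-SVP to B3LYP-D3(BJ)/def2-TZVP//B3LYP-D3(BJ)/def2-SVP the barrier, counted from the minimum at the reactant end of the path, rises by 1.7 kcal/mol; both barriers are in electronic energy in the gas phase.

B: And with another functional?

A: From B3LYP-D3(BJ)/def2-SVP to M06-2X/6-31G(d)//B3LYP-D3(BJ)/def2-SVP the barrier, counted from the minimum at the reactant end of the path, moves by 0.3 kcal/mol: the two values count as about the same; both barriers are in electronic energy in the gas phase.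

B: Now the remaining pair of levels.

A: From B3LYP-D3(BJ)/def2-SVP to ωB97M-V/def2-TZVP//B3LYP-D3(BJ)/def2-SVP the barrier, counted from the minimum at the reactant end of the path, rises by 1.8 kcal/mol; both barriers are in electronic energy in the gas phase. For the last one, from B3LYP-D3(BJ)/def2-SVP to ωB97X-D/def2-SVP//B3LYP-D3(BJ)/def2-SVP the barrier, counted from the minimum at the reactant end of the path, moves by 0.5 kcal/mol: the two values count as about the same; both barriers are in electronic energy in the gas phase.

B: Those are differences. What are the barriers themselves?

A: The barrier in electronic energy above the minimum at the reactant end of the path in the gas phase, always with the saddle point and the minima on both sides as optimised at B3LYP-D3(BJ)/def2-SVP, comes to 3.3 kcal/mol at B3LYP-D3(BJ)/def2-SVP, 5.0 kcal/mol at B3LYP-D3(BJ)/def2-TZVP, 3.6 kcal/mol at M06-2X/6-31G(d), 5.1 kcal/mol at ωB97M-V/def2-TZVP and 2.8 kcal/mol at ωB97X-D/def2-SVP.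

B: Now the reaction energies, in the same order of levels.

A: The step comes out with a reaction energy of -19.9 kcal/mol at B3LYP-D3(BJ)/def2-SVP in the gas phase, in electronic energy, between the minima at the two ends of the path. Beside it stands a reaction energy of -19.7 kcal/mol at B3LYP-D3(BJ)/def2-TZVP//B3LYP-D3(BJ)/def2-SVP in the gas phase, in electronic energy, between the minima at the two ends of the path. The third entry is a reaction energy of -24.5 kcal/mol at M06-2X/6-31G(d)//B3LYP-D3(BJ)/def2-SVP in the gas phase, in electronic energy, between the minima at the two ends of the path. Then comes a reaction energy of -25.3 kcal/mol at ωB97M-V/def2-TZVP//B3LYP-D3(BJ)/def2-SVP in the gas phase, in electronic energy, between the minima at the two ends of the path. The series closes with a reaction energy of -24.3 kcal/mol at ωB97X-D/def2-SVP//B3LYP-D3(BJ)/def2-SVP in the gas phase, in electronic energy, between the minima at the two ends of the path.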